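`COC(=O)[N:5]=[N+:1]=[N-:3].c1cc(C[C:8]#[CH:7])co1>>COC(=O)[n:5]1[n:1][n:3][cH:7][c:8]1Cc1ccoc1`

`COC(=O)[N:5]=[N+:1]=[N-:3].FC(F)(F)C[C:8]#[CH:7]>>COC(=O)[n:5]1[n:1][n:3][cH:7][c:8]1CC(F)(F)F`

One class holds both reactions shown: taken from left to right as drawn, either one is a 1,3-dipolar cycloaddition of an azide to an alkyne.

The single change between the two structures is one group: the 3-furyl member carries a 3-furyl ring where the trifluoromethyl member carries a trifluoromethyl group. On the left-hand side of each reaction stand two molecules. One is the azide, identical in the two members: a chain of N5, N1 and N3 with an ester group on N5, drawn with a positive formal charge on N1 and a negative one on N3. The other is a terminal alkyne, with a triple bond between C7 and C8, a hydrogen on C7 and a methylene carbon on C8. On the right-hand side stands one molecule, a triazole, in which N5, N1, N3, C7 and C8 make up a ring of five atoms. Two bonds form: N5-C8 joins the nitrogen bearing the ester group to the alkyne carbon bearing the methylene carbon, and N3-C7 joins the end nitrogen to the carbon bearing the hydrogen. The triple bond C8-C7 is gone, and these two atoms are joined by a double bond in the ring; the formal charges of the azide are gone as well. The changed group is bonded to the methylene carbon, in the alkyne as in the triazole. That methylene carbon is bonded to C8, so the group sits one carbon away from C8, an atom whose bonds change.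

Lower means more negative or less positive, and a lower member is named only where the two differ by more than 1.0 kcal/mol; the same structures, those optimised at B3LYP-D3(BJ)/def2-SVP, are used at both levels; for both members the reaction energy is taken between the separate, relaxed molecules of the two sides, right-hand side less left-hand side; gas phase and electronic energy are common to the four reaction energies. The 3-furyl member has a reaction energy of -70.0 kcal/mol at B3LYP-D3(BJ)/def2-SVP, the trifluoromethyl member one of -68.7 kcal/mol; the difference comes to 1.3 kcal/mol, and the lower value belongs to the 3-furyl member. Taken at ωB97M-V/def2-TZVP, the reaction energy is -68.1 kcal/mol in the 3-furyl member's case and -66.9 kcal/mol in the trifluoromethyl member's; the 3-furyl member's reaction energy is the lower of the two, by 1.2 kcal/mol. Subtracting the 3-furyl member's reaction energy from the trifluoromethyl member's gives the energy of a formal exchange: the trifluoromethyl member's reaction forwards, the 3-furyl member's backwards. The shifts from B3LYP-D3(BJ)/def2-SVP to ωB97M-V/def2-TZVP are +1.9 kcal/mol (the 3-furyl member) and +1.8 kcal/mol (the trifluoromethyl member); with its sign, the difference is +1.3 kcal/mol before and +1.2 kcal/mol after the change, 0.1 kcal/mol apart. The count for this class covers 420 pairs built from 327 reactions: a pair's difference changes by a median of 0.4 kcal/mol, against 0.6 kcal/mol for a reaction energy alone, both as sizes; in eight pairs out of ten the change is 0.8 kcal/mol or less; 264 pairs can be ranked at B3LYP-D3(BJ)/def2-SVP, and at ωB97M-V/def2-TZVP the ranking is unchanged in 237, reversed in none and lost, as too close, in 27; this pair was itself counted. Given a further pair from this class, the difference at B3LYP-D3(BJ)/def2-SVP serves as the estimate at ωB97M-V/def2-TZVP, to within 0.8 kcal/mol eight times out of ten; the lower member stays the lower in 237 of 264 pairs that can be ranked; for a single reaction energy the median shift is 0.6 kcal/mol, above the difference's 0.4 kcal/mol yet under two times that; the 0.8 kcal/mol reflects how the differences scatter, not how accurate either level is. Held against that rule, this pair's difference changes by 0.1 kcal/mol, within the rule's 0.8 kcal/mol; at B3LYP-D3(BJ)/def2-SVP as at ωB97M-V/def2-TZVP, the lower reaction energy belongs to the 3-furyl member.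

How often such an estimate holds was counted on some computed cases of the class; for further cases it may hold less often.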